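`O=S(=O)(Nc1ccccc1Cl)c1cc[c:4]([NH:5][C:8]([c:3]2[cH:1]ccc[n:2]2)=[O:7])c(Cl)c1`

Begin at the far left of this drawing, at the benzene ring carrying a chlorine atom, and step through the sulfonamide nitrogen to the sulfur of the sulfonyl group. That sulfur sits on a second benzene ring. Para to it stands C4, with a chlorine atom on the ring carbon beside it. From C4 you cross to N5, which holds H5 and C8. C8 carries O7 and C3 of a pyridine ring, and N2 of that ring is bonded to C3. The moving part is C8-N5. The step is a rotation around the carbon-nitrogen bond of an N-aryl amide. You will find the two ring systems carried along by this turn. The structures and energies are those of a neural network potential, OrbMol v2. What changes around that bond? H5 and C4 trade places: H5 is on the side of O7 at the outset, C4 at the finish.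

A forecaster saw only the drawing and the motion, and took the start for the crowded cis amide and the end for the usual trans amide. The forecaster judged the end much lower, reasoning that the clash between the two rings, which probably pushed one or both out of plane at the start, would be relieved. H5 would also gain a hydrogen bond to N2, helped by a weak contact with the ortho chlorine, while an aryl hydrogen could approach O7. That estimate was built from the ordinary preference of an anilide for the trans form, with the hydrogen bond and better planarity added on top. For the barrier, the forecaster reasoned that rotation breaks the amide resonance, yet the aryl ring competes for the lone pair on N5, and the para sulfonyl group strengthens that competition once the lone pair is released at the transition state. The strained start was thought to shorten the climb further, and the forecaster reached the barrier by subtracting the gap between the forms from the climb on the trans side. At the saddle point, C8-N5 was pictured giving up its partial double character and stretching toward a single bond.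

What does the climb cost? Barriers count from the starting form, as gas-phase electronic energy, save where noted. The computation gives a saddle point 8.6 kcal/mol above the start in electronic energy. The barrier comes from one starting conformer. You can also write a barrier of 8.8 kcal/mol in free energy at 298 K, Grimme's treatment of low modes. The same top carries a return barrier of 18.1 kcal/mol in electronic energy. For the barrier in electronic energy the guess stood at 11.0 kcal/mol, 2.4 kcal/mol too high.

How far does the finish sit from the outset? The end lies 9.5 kcal/mol below the start in electronic energy. In free energy at 298 K, the end minus the start is -8.8 kcal/mol. For end minus start in electronic energy the guess stood at -8.5 kcal/mol, 1.0 kcal/mol too high. The potential aims to copy ωB97M-V in def2-TZVPD.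

Now follow the atoms. What does C8-N5 do? C8-N5 goes from 1.37 Å through 1.44 Å at the top to 1.36 Å. The forecast of 1.43 Å for the axis at the transition state ended up 0.01 Å too short. At the outset C8-O7 is 1.21 Å, at the top 1.20 Å, at the finish 1.21 Å. C8-C3 keeps the value 1.51 Å from start to end.

How does the nitrogen end travel? The dihedral angle O7-C8-N5-H5 is about 15° at the outset, 111° at the top and about 180° at the finish. The torsion O7-C8-N5-C4 is about -165° at the outset, -118° at the top and about 0° at the finish. At the top both groups on N5 lean away from O7, one on each face of the carbonyl plane. The angle sum at N5 reads about 340° at the top, against 360° at the outset and 360° at the finish. N5-C4 turns as well on the way.

Where does H5 go? At the top the distance H5···N2 measures 2.7 Å; it is 3.8 Å at the outset and 2.1 Å at the finish. And the pyridine ring? At the outset the twist about C8-C3 (zero when flat) is about 30°, at the top about 10°, at the finish about 0°. One last caution for you. Only one of the two paths over the top was calculated.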